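In `FC(F)(F)[C:6]1=[C:7](C(F)(F)F)[C@:9]2(c3ccncc3)O[C@H:8]1[CH:3]=[CH:4]2>>FC(F)(F)[c:6]1[c:7](C(F)(F)F)[c:9](-c2ccncc2)o[cH:8]1.[CH:4]#[CH:3]` the bonds that have to be broken are C9-C4 and C8-C3, and no new bond joins two atoms that were apart. The remaining changes on the list are changes of bond order.

What does the reactant look like? It is bicyclic, with an oxygen bridge. C8 and C9 are the bridgehead carbons, and the oxygen joins them. Two carbon bridges also run between them: C3 and C4 on one side, C6 and C7 on the other. C8 carries a hydrogen and C9 carries the pyridine ring. C6 and C7 each carry a trifluoromethyl group, while C3 and C4 each carry a hydrogen. Both carbon bridges are drawn as double bonds, C3-C4 and C7-C6.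

Which ring survives? The oxygen, C8, C6, C7 and C9 form a five-membered ring as drawn, and this ring stays in the product as a furan. The pyridine ring remains on C9, and the trifluoromethyl groups remain on C7 and C6. The other five-membered ring, made of the oxygen, C8, C3, C4 and C9, opens.

What leaves? C3 and C4 depart as one molecule, acetylene, each with its hydrogen. These two carbons are tied to the rest by C9-C4 and C8-C3, so breaking these two bonds frees them.

What happens to the bonds that stay? At C9 the bond to C4 is lost and C9-C7 rises to a double bond. At C8 the bond to C3 is lost and C6-C8 rises to a double bond. Between them, C7-C6 drops to a single bond. C3-C4, double as drawn, is triple in acetylene.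

How high is the saddle point on the way to these products?

Each number in a solvent rests on single points at the gas-phase geometries, in electronic energy at B3LYP-D3(BJ)/def2-SVP, and is set against the gas phase; the barrier is counted from the minimum at the reactant end of the path; up to 0.5 kcal/mol counts as about the same.

The calculation puts a barrier of 34.0 kcal/mol in the gas phase on this step.

In acetonitrile the conductor-like model raises the barrier by 0.2 kcal/mol and SMD raises it by 1.1 kcal/mol: the first counts as about the same as in the gas phase.

In toluene the conductor-like model raises the barrier by 0.1 kcal/mol and SMD raises it by 1.1 kcal/mol: the first counts as about the same as in the gas phase.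

Between the two solvents in the conductor-like model the barrier differs by 0.1 kcal/mol, which counts as about the same.

The charges are IAO charges.

The labelled atoms are the carbons C3, C4, C6, C7, C8 and C9 as drawn: C9-C4 and C8-C3 break, and C9-C7, C6-C8, C3-C4 and C7-C6 change order.

The labelled atoms bear 0.15 e more charge, whatever its sign, at the transition state than at the reactant end of the path.

Of every 100 steps computed alike whose labelled atoms bear over 0.10 e more charge, signs aside, at the transition state, acetonitrile in the conductor-like model lowers the barrier in 62, leaves it about the same in 21 and raises it in 17: this step is one of the 21 with about the same barrier; in SMD acetonitrile raises this step's barrier.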